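Which groups stand on or next to the reacting atoms in `C[C:12]1=[CH:10][CH:2]=[C:5](C(F)(F)F)[CH2:4][CH2:9]1.Cl[C:6]#[CH:8]>>C[c:12]1[cH:10][cH:2][c:5](C(F)(F)F)[cH:4][cH:9]1.Cl[CH:6]=[CH2:8]`? The ring of `C[C:12]1=[CH:10][CH:2]=[C:5](C(F)(F)F)[CH2:4][CH2:9]1` has six members, with double bonds at C12-C10 and C2-C5. C4 and C9 are its two methylene carbons, with H4 on C4 and H9 on C9. C4 is bonded to C5, which bears a trifluoromethyl group; C9 is bonded to C12, which bears a methyl group.

What is the other molecule? `[CH:8]#[C:6]Cl` is chloroethyne: C6 carries the chlorine, C8 carries a hydrogen, and a triple bond joins them.

The step drawn here, read from left to right, is a transfer of two hydrogens from a cyclohexadiene to an alkyne, drawn as one step.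

Which bonds change between which atoms? The H4-C4 bond breaks and the H4-C8 bond forms. The C9-H9 bond breaks and the H9-C6 bond forms.

What is new in the products? `C[c:12]1[cH:10][cH:2][c:5](C(F)(F)F)[cH:4][cH:9]1` has a benzene ring: C4-C9 gains double-bond character, and C4 and C9 bear one hydrogen each. `[CH2:8]=[CH:6]Cl` is chloroethene: C8-C6 drops to a double bond, C6 bears the chlorine and the former H9, and C8 bears the former H4 beside its own hydrogen.

The two barriers are taken from the separated molecules; one level serves throughout, B3LYP-D3(BJ)/def2-SVP, for geometries and harmonic frequencies too; free energies are for ideal gases at 1 atm each, 298.15 K; in this class two molecules meet at the saddle point. From electronic to Gibbs free energy a barrier adds three changes: zero-point energy, thermal enthalpy, and entropy times minus the temperature. A correction of +7.8 kcal/mol leads from this step's barrier of 21.1 kcal/mol in electronic energy to 28.9 kcal/mol in free energy. The entropy term alone comes to +11.2 kcal/mol: at the saddle point two molecules move as one unit, and free motion has turned into vibration. Counted over 46 of the class's steps, the correction has a median of +7.6 kcal/mol; the middle four fifths reach from +7.1 kcal/mol to +9.1 kcal/mol; the step told here lies inside that range. With only the electronic barrier of a further step in hand: add 7.6 kcal/mol, keep 1.5 kcal/mol as margin; at least four of five counted steps lay inside. Checked on this step itself: 28.7 kcal/mol from the rule, 28.9 kcal/mol from the calculation, a distance of 0.2 kcal/mol, inside the margin. With the geometries unchanged, a better level, ωB97M-V/def2-TZVP, gives this step an electronic barrier of 32.4 kcal/mol.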